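Which groups sit on the reacting atoms of `C/[CH:4]=[C:1]1\C[C:8](=[C:5]=O)O1>>C[CH:4]1[C:5](=O)[C:8]23C[C:1]21O3`? C1 and C8 belong to a four-membered ring closed by a methylene carbon and an oxygen, and each has a double bond out of that ring: C1 to C4, C8 to C5. C4 carries a methyl group and a hydrogen. C5 carries a doubly bonded oxygen, which completes a ketene group on C8.

Two carbon-carbon bonds form and two carbon-carbon double bonds become single bonds: this pattern the step shares with the other members of its class, steps that start from one molecule, all from a public data set, all recomputed alike. The sorting looks at the changing bonds and at which of them share an atom, at nothing beyond in the molecule; the members hold up to 9 non-hydrogen atoms.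

Which bonds change, and between which atoms? C8-C1 forms across the reactant's ring, joining two atoms that the methylene carbon and the oxygen link in the reactant. C4-C5 forms between the two outer ends of the double bonds. C8-C5 drops to a single bond, and C1-C4 drops to a single bond.

What is new in the product? It is a ketone with a new four-membered carbon ring made of C1, C4, C5 and C8. The C8-C1 bond divides the reactant's ring into two three-membered rings, one closed by the methylene carbon and one by the oxygen. C5 is now the ketone carbon, C1 and C8 each bear four non-hydrogen neighbours, and C4 bears its methyl group, a hydrogen and two ring carbons.

Barriers from the minimum at the reactant end of the path, in electronic energy, in the gas phase, on geometries optimised at B3LYP-D3(BJ)/def2-SVP.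

This step's barrier reads 66.2 kcal/mol at B3LYP-D3(BJ)/def2-SVP and 61.1 kcal/mol at ωB97M-V/def2-TZVP, a move by -5.1 kcal/mol. The class's own record, 53 steps computed alike: a median move of +0.1 kcal/mol, eight of ten from -5.1 kcal/mol to +2.6 kcal/mol: this step lies at the lower edge of that span. +0.1 kcal/mol: so small is the class's median move between B3LYP-D3(BJ)/def2-SVP and ωB97M-V/def2-TZVP; for a next step of this class computed alike the allowance is what matters, 5.2 kcal/mol around the barrier at B3LYP-D3(BJ)/def2-SVP with the median added; eight of ten or more of the counted steps lay inside. With nothing added this step's barriers at B3LYP-D3(BJ)/def2-SVP and at ωB97M-V/def2-TZVP lie 5.1 kcal/mol apart; the sum with the median, 66.3 kcal/mol, is 5.2 kcal/mol off, within the allowance; here the barrier at B3LYP-D3(BJ)/def2-SVP taken as it is lies nearer than the sum. This step belongs to the 53 steps counted.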